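In `C[N+:4](=[CH2:2])[C-:7](C=O)[CH:3]=[O:9]>>C[N:4]1[CH2:2][O:9][CH:3]=[C:7]1C=O`, the bond to be made is C2-O9, and no bond is broken outright. The step drawn here, read from left to right, is a ring closure of an acyl azomethine ylide to a 4-oxazoline. The reactant is an open chain. Its N4 bears a positive formal charge, a methyl group and a double bond to the methylene carbon C2. A single bond links N4 to C7, which bears a negative formal charge and two formyl groups, one of them made up of C3 and O9. The product is a neutral molecule with a five-membered ring. The new bond joins the methylene carbon C2 to the formyl oxygen O9. N4-C2 drops to a single bond, C3-O9 drops to a single bond, and C7-C3 rises to a double bond. In the product, C2 stands between N4 and O9, C3 bears one hydrogen, and C7 bears the second formyl group. Both levels are run on one set of geometries, from B3LYP-D3(BJ)/def2-SVP; a reaction energy is the difference between the reactant and the product, each at its lowest located minimum; all energies are electronic energies in the gas phase. This step's reaction energy is -4.0 kcal/mol at M06-2X/def2-TZVP and -5.2 kcal/mol at ωB97M-V/def2-TZVP, a shift of -1.2 kcal/mol. Over 55 counted steps of this class, the shift has its median at -1.2 kcal/mol; -1.5 kcal/mol to -0.7 kcal/mol holds eight of ten; among those counted, this step lies inside that span. Given a further step of the class, the reaction energy at ωB97M-V/def2-TZVP is estimated as the one at M06-2X/def2-TZVP less 1.2 kcal/mol, usually to within 0.5 kcal/mol, that span's farthest reach from its median; the margin tells how well the one level can stand in for the other in this class, not how accurate either is. Worked on this step, -4.0 kcal/mol less 1.2 kcal/mol makes -5.2 kcal/mol: the value at ωB97M-V/def2-TZVP, to the tenth; without the median shift the two values lie 1.2 kcal/mol apart.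

How often such an estimate holds was counted on some computed cases of the class; for further cases it may hold less often.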